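`c1coc(/[CH:4]=[CH:6]/[CH2:3][SiH3:9])c1`

What does exchanging the group on C4 do to the migration of a silyl group along a three-carbon chain? The single change between the two reactants is that group: 2-furyl in `[SiH3:9][CH2:3]/[CH:6]=[CH:4]/c1ccco1`, 4-(trifluoromethyl)phenyl in `FC(F)(F)c1ccc(/[CH:4]=[CH:6]/[CH2:3][SiH3:9])cc1`. Everything else is identical: the chain C3, C6, C4 and the silyl group on C3. The furan ring is attached through the carbon next to its oxygen, and the benzene ring carries its trifluoromethyl group para to the chain.

For the 2-furyl member the step is drawn as `c1coc(/[CH:4]=[CH:6]/[CH2:3][SiH3:9])c1>>c1coc([C@@H:4]([SiH3:9])[CH:6]=[CH2:3])c1`, and the 4-(trifluoromethyl)phenyl member is drawn in the same way with the same labels. Silicon moves from the methylene end to the carbon that bears the ring: Si9-C4 forms and Si9-C3 breaks, while C3-C6 rises to a double bond and C6-C4 drops to a single bond. The varied group sits directly on an atom that gains a bond.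

Three questions open from here. How high is the barrier in each member? How long is each silicon-carbon bond at the transition state, and which has come further? Where does each step end?

For the energies, what follows is electronic energy at ωB97M-V/def2-TZVP on geometries from B3LYP-D3(BJ)/def2-SVP in the gas phase wherever nothing else is named, with each barrier counted from the reactant at its lowest located minimum. On the barrier, going from the 4-(trifluoromethyl)phenyl member to the 2-furyl member raises the barrier in electronic energy above the reactant at its lowest located minimum at ωB97M-V/def2-TZVP//B3LYP-D3(BJ)/def2-SVP in the gas phase by 1.1 kcal/mol, from 46.8 kcal/mol to 47.9 kcal/mol.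

The changed group stands on C4. The bond to ask about next is Si9-C4, and then Si9-C3. Bond orders are Wiberg bond orders in the IAO basis, at B3LYP-D3(BJ)/def2-SVP. In the computed saddle point of each member, the two distances stand side by side: Si9-C4 at the transition state of the 4-(trifluoromethyl)phenyl member, 2.35 Å, is shorter than Si9-C3, 2.43 Å, and Si9-C3 at the transition state of the 2-furyl member, 2.42 Å, is longer than Si9-C4, 2.35 Å. Across the pair, the two members are about the same in the Si9-C4 distance, the Si9-C3 distance, the share of its change in bond order that Si9-C4 has made and the share of its change in bond order that Si9-C3 has made, all at the transition state. Within each member, at the transition state of the 4-(trifluoromethyl)phenyl member, Si9-C3 is further along than Si9-C4, and at the transition state of the 2-furyl member, Si9-C3 is further along than Si9-C4. As for its place on the path, the transition state is central in both members.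

Now the end of the step, with the silyl group on C4 and a vinyl end at C3: the reaction energy in electronic energy between the separate, relaxed molecules of the two sides at ωB97M-V/def2-TZVP//B3LYP-D3(BJ)/def2-SVP in the gas phase for the 4-(trifluoromethyl)phenyl member, 4.5 kcal/mol, is lower than that for the 2-furyl member, 5.6 kcal/mol. Last comes the pair of barriers from the geometry optimisation itself: the barrier in electronic energy above the reactant at its lowest located minimum at B3LYP-D3(BJ)/def2-SVP in the gas phase for the 2-furyl member, 48.6 kcal/mol, is higher than that for the 4-(trifluoromethyl)phenyl member, 47.5 kcal/mol.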